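Looking at `C[C:5](=O)[O:2][C:8](N)=[C:4](C)C` next to `C[C:5](=O)[C:4](C)(C)[C:8](N)=[O:2]`, the forecaster thought at once of an acetyl group walking from oxygen to carbon. Let us put that on the board as the drawings have it. C5 is the carbonyl carbon of the acetyl group. In the reactant it hangs on O2, and O2 sits on C8, which also carries the amino group and is doubly bonded to C4. C4 bears two methyl groups. In the product C5 is attached to C4, which has become quaternary, and C8 is the carbonyl carbon of an amide. So C5-O2 breaks, C5-C4 forms, C8-O2 rises to a double bond, and C8-C4 drops to a single bond. The four atoms C5, O2, C8 and C4 make up the ring of the transition state.

Now the reasoning that went into the guesses. The forecaster reasoned that a four-center shift of this kind gets no orbital help, so the barrier should be high. It thought that the product would lie well below the reactant, since an amide carbonyl was expected to be a gain. The forecaster argued that the amino group on C8 would push electron density toward C4, and that this push should bring the barrier down from what a plain enol ester would need. Against that, the forecaster held that the two methyl groups on C4 would make the approach of the acetyl group awkward. The forecaster judged that the two influences would balance, and its number for the barrier came from that balance. On geometry, the forecaster expected both partial bonds at C5 to be long at the saddle point. On position, it reasoned that a reaction releasing energy should not have a late transition state, and that the tight four-membered arrangement would force breaking and forming to go nearly hand in hand; the forecaster concluded that the transition state would be central.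

We turn to what the calculation gives, geometry to begin with. On the shape of the path, the path has a single stage. For the acetyl carbon and its old partner the calculation starts with C5-O2 at 1.38 Å at the reactant end of the path. For the new partner it ends with C5-C4 at 1.55 Å at the product end of the path. In between, the saddle point shows 2.12 Å for C5-C4 and 1.68 Å for C5-O2 at the transition state.

How far have the bonds changed there? A word on conventions: the bond orders are of Wiberg's kind, in the IAO basis and the charges are IAO charges, at B3LYP-D3(BJ)/def2-SVP. The calculation gives C5-C4 with a bond order of 0.37 at the transition state and C5-O2 with a bond order of 0.55. The two bonds of the backbone come out as C8-O2 with a bond order of 1.25 and C8-C4 with a bond order of 1.23. Expressed as progress, C5-C4 has covered 39% of the way to its product bond order, and C5-O2 has covered 46% of the way to its product bond order. On average, the two forming and breaking bonds have made 42% of their change in bond order on average, and the calculation also gives a synchronicity of 0.92 at the transition state.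

What about the push toward C4 that the forecaster pictured? The charges speak to the atoms involved. The calculation has C4 with a charge of -0.08 e at the reactant end of the path and O2 with a charge of -0.33 e. At the saddle point it has C4 with a charge of -0.15 e at the transition state and O2 with a charge of -0.42 e. The acetyl carbon goes from C5 with a charge of 0.52 e at the reactant end of the path to C5 with a charge of 0.45 e at the transition state.

Now we need energies, and the convention comes with them: what follows is electronic energy at ωB97M-V/def2-TZVP on geometries from B3LYP-D3(BJ)/def2-SVP in the gas phase wherever nothing else is named, with each barrier counted from the minimum at the reactant end of the path. By the calculation, on this one geometry the barrier in electronic energy above the minimum at the reactant end of the path in the gas phase comes to 30.3 kcal/mol at B3LYP-D3(BJ)/def2-SVP, 34.4 kcal/mol at M06-2X/def2-TZVP and 32.1 kcal/mol at ωB97M-V/def2-TZVP. For the whole step the calculation gives a reaction energy of -17.8 kcal/mol in electronic energy between the minima at the two ends of the path at ωB97M-V/def2-TZVP//B3LYP-D3(BJ)/def2-SVP in the gas phase.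

That leaves the guesses, one at a time. On the height of the climb, the blind forecast of 33.0 kcal/mol for the barrier in electronic energy above the minimum at the reactant end of the path at ωB97M-V/def2-TZVP//B3LYP-D3(BJ)/def2-SVP in the gas phase came out 0.9 kcal/mol too high, which counts as a hit. On the new carbon-carbon contact, the blind forecast of 2.05 Å for C5-C4 at the transition state came out 0.07 Å too short, which counts as a hit. On the departing oxygen, the forecast of 1.95 Å for C5-O2 came out 0.27 Å too long. On where the saddle point lies along the path, the blind forecast that the transition state would be central holds: the transition state is central.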